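What becomes of the azide group on this pyridine ring, and which bonds change when it closes?

Start with the drawing, which holds both sides of the step: `N#Cc1ccc(-c2ccc[n:3][c:5]2[N:8]=[N+:6]=[N-:4])cc1>>N#Cc1ccc(-c2ccc[n:3]3[c:5]2[n:8][n:6][n:4]3)cc1`. As drawn, from left to right, this step is an azide-tetrazole ring closure.

On the left stands one molecule, a pyridine ring with two substituents. The azide group sits on C5, and the ring nitrogen N3 is the atom right next to C5. The ring carbon on the other side of C5 carries a para-cyanophenyl group, a benzene ring with a cyano group opposite its link to the pyridine. Along the azide chain, N8 is the atom bonded to C5, N6 is the central atom with a formal positive charge, and N4 is the terminal atom with a formal negative charge. N3 and N4 are unbonded on this side.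

On the right stands one molecule again, an isomer of the first with the same atoms. It is a fused system in which a five-membered tetrazole ring shares an edge with the six-membered pyridine ring. N3-N4 is the new bond on the product side. No bond is gone as drawn: the step ties the end of the azide chain to the ring nitrogen. The product carries no formal charges, and N3 now stands at the ring fusion. C5-N8 gains double-bond character.

In this class one molecule becomes another; the level is B3LYP-D3(BJ)/def2-SVP in the gas phase, for geometries and harmonic frequencies too; a reaction energy here is the product side's energy less the reactant side's, taken between the reactant and the product, each at its lowest located minimum; 298.15 K, every species an ideal gas at 1 atm. This step's reaction energy is -0.9 kcal/mol in electronic energy and 1.2 kcal/mol in free energy: a correction of +2.1 kcal/mol. +1.6 kcal/mol is the entropy term by itself: with the count of molecules unchanged, translation carries over and rotation nearly so; the rest of the correction, +0.5 kcal/mol, is zero-point energy and thermal enthalpy. Whatever the class, over 14,077 computed steps in which one molecule becomes another, the largest with 26 non-hydrogen atoms, the correction has a median of 0.0 kcal/mol, and four in five lie between -1.7 kcal/mol and +2.8 kcal/mol; for any such step of a class not counted here the electronic reaction energy stands as the estimate; margin 2.8 kcal/mol. The 401 steps counted for this class have their median correction at +2.2 kcal/mol, and four in five of the corrections lie between +1.9 kcal/mol and +2.7 kcal/mol; this step's own correction lies inside that range. With the class known, add 2.2 kcal/mol to a further step's electronic reaction energy to get the one in free energy, with a margin of 0.5 kcal/mol, as far as that range reaches from the median; what the margin covers is the correction's spread, not the error of a reaction energy. Worked on this step, the rule by the count of molecules keeps -0.9 kcal/mol; computed: 1.2 kcal/mol; 2.1 kcal/mol apart, inside the count's margin of 2.8 kcal/mol. The class's rule yields -0.9 kcal/mol plus 2.2 kcal/mol, that is 1.3 kcal/mol, and leaves 0.1 kcal/mol to the computed 1.2 kcal/mol: inside the class's margin of 0.5 kcal/mol; on this step the class's rule is the closer of the two. On the same geometries the more reliable ωB97M-V/def2-TZVP gives this step an electronic reaction energy of -5.4 kcal/mol. In free energy that makes -3.3 kcal/mol, which is downhill, not uphill.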